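Question: for the hydrogen shift `[H]/N=[CH:3]/[C:9](N)=[C:5](C)C>>C[CH:5](C)[C:9](N)=[C:3]=N`, how high is the barrier, and what does each of the available levels of theory give for it?

Answer. Start with the reactant `[H]/N=[CH:3]/[C:9](N)=[C:5](C)C`. C3 is the imine carbon: it is doubly bonded to a nitrogen that bears one hydrogen, it carries H3, and it is singly bonded to C9. C9 holds an amino group and is doubly bonded to C5. C5 carries two methyl groups and has no hydrogen of its own. In the product `C[CH:5](C)[C:9](N)=[C:3]=N` the former H3 sits on C5, which has become the central carbon of an isopropyl group, and C3 has no hydrogen left.

The bond changes can be read from these two drawings. C3-H3 breaks and C5-H3 forms. C9-C5 drops to a single bond, and C9-C3 rises to a double bond, so that C3 ends up doubly bonded to both of its neighbours. H3 moves from one end of the three-carbon chain to the other, across C9. At the saddle point the reacting atoms C3, C9, C5 and H3 form a ring of four atoms.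

Two questions are open. How high is the climb to this saddle point? By how much does the number move when the level changes while the geometries stay as they are?

The convention comes before any energy: what follows is electronic energy at B3LYP-D3(BJ)/def2-SVP in the gas phase wherever nothing else is named, with each barrier counted from the minimum at the reactant end of the path. The geometries of the saddle point and of both minima were optimised at that level, and the other levels are single points on them.

For the barriers, with the saddle point and the minima on both sides kept as optimised at B3LYP-D3(BJ)/def2-SVP, the barrier in electronic energy above the minimum at the reactant end of the path in the gas phase comes to 71.8 kcal/mol at B3LYP-D3(BJ)/def2-SVP, 71.6 kcal/mol at B3LYP/def2-SVP and 74.7 kcal/mol at ωB97M-V/def2-TZVP.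

The reaction energies come next. The geometry's own level gives a reaction energy of 18.7 kcal/mol in electronic energy between the minima at the two ends of the path at B3LYP-D3(BJ)/def2-SVP in the gas phase. The same functional taken by itself gives a reaction energy of 18.5 kcal/mol in electronic energy between the minima at the two ends of the path at B3LYP/def2-SVP//B3LYP-D3(BJ)/def2-SVP in the gas phase. The third level gives a reaction energy of 16.9 kcal/mol in electronic energy between the minima at the two ends of the path at ωB97M-V/def2-TZVP//B3LYP-D3(BJ)/def2-SVP in the gas phase.

Now the shifts of the barrier against the geometry's own level, in the same order. For the second level, going from B3LYP-D3(BJ)/def2-SVP to B3LYP/def2-SVP//B3LYP-D3(BJ)/def2-SVP, in electronic energy in the gas phase, moves the barrier, counted from the minimum at the reactant end of the path, by 0.2 kcal/mol, which counts as about the same. For the third level, going from B3LYP-D3(BJ)/def2-SVP to ωB97M-V/def2-TZVP//B3LYP-D3(BJ)/def2-SVP, in electronic energy in the gas phase, raises the barrier, counted from the minimum at the reactant end of the path, by 2.8 kcal/mol.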